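Start with the bonds you have to make and break, and read their atom labels off this reaction: `C[C:4]#[N+:6][CH2-:3].C[C:1]#[C:5]c1cccc(C#N)c1>>C[C:4]1=[N:6][CH2:3][C:1](C)=[C:5]1c1cccc(C#N)c1`. The step drawn here, read from left to right, is a 1,3-dipolar cycloaddition of a nitrile ylide to an alkyne. What do you have to make? Two bonds form, C4-C5 and C3-C1, and no bond breaks. Take the ylide: C4 carries a methyl group and a triple bond to N6, and N6 is joined by a single bond to C3, a methylene end with two hydrogens. As drawn, N6 bears the formal plus charge and C3 the formal minus charge. And the alkyne? Its triple bond joins C1, which carries a methyl group, to C5, which carries a phenyl ring with a cyano group in the meta position. Neither of these two carbons has a hydrogen, and neither has C4. What becomes of that triple bond? In the product, C5-C1 is a double bond. And the ylide's carbon-nitrogen triple bond? The product has a carbon-nitrogen double bond in its place, and no formal charge stands on any atom. What ring do you get? The product has a five-membered ring of four carbons and one nitrogen. C3 is the one atom of that ring that bears hydrogens. As its zero a barrier has the separated molecules; all barriers rest on electronic energies from B3LYP-D3(BJ)/def2-SVP; no structure was relaxed in a solvent model: each such model acts on the gas-phase geometries as they are. The barrier of this step is 5.3 kcal/mol in the gas phase, 6.3 kcal/mol in a conductor-like polarizable continuum model of toluene; the shift with the change of medium is +1.0 kcal/mol. Taking the 305 counted steps of the class together, the shifts centre on a median of +1.0 kcal/mol, with eight of ten inside +0.6 kcal/mol to +1.4 kcal/mol; this step belongs to those counted and lies within that span. When a further step of the class is taken up, the barrier in the conductor-like model of toluene is estimated as the one in the gas phase plus 1.0 kcal/mol, plus or minus 0.4 kcal/mol, the span's greatest distance from the median; such a margin leaves the continuum model's own error aside. Put to this step, the rule gives 5.3 kcal/mol plus 1.0 kcal/mol, or 6.3 kcal/mol: to the tenth the barrier computed in the conductor-like model of toluene; the barrier in the gas phase, left as it is, lies 1.0 kcal/mol from the value computed in the conductor-like model of toluene.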